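`CC[N+:4](=[CH2:6])[O-:9].CC(=O)[N:2]=[C:1]=O`

C6-N2 and O9-C1 are the two bonds that have to be made, and the drawing to check is `CC[N+:4](=[CH2:6])[O-:9].CC(=O)[N:2]=[C:1]=O>>CC[N:4]1[CH2:6][N:2](C(C)=O)[C:1](=O)[O:9]1`. As drawn, from left to right, this step is a 1,3-dipolar cycloaddition of a nitrone to an isocyanate. Take nothing in it on trust and read the atoms one by one. N4 carries an ethyl group and the formal positive charge. It is joined to C6, a methylene carbon, by a double bond and to O9, which holds the formal negative charge, by a single bond. In the other partner, N2 carries the acetyl group and is joined to C1 by a double bond, and C1 holds a further oxygen by a second double bond. On the right-hand side, C6-N4 drops to a single bond, and so does N2-C1. N4, C6, N2, C1 and O9 then stand in a ring of five atoms. The ethyl group stays on N4, and the acetyl group stays on N2.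

Distances and heights have to come from a calculation. Here the level is B3LYP-D3(BJ)/def2-SVP in the gas phase, energies are told in electronic energy and a barrier is measured from the complex of the two partners, save where something else is named. The bond orders are of Wiberg's kind, in the IAO basis and the charges are IAO charges.

Begin with the atoms that must meet. How far apart do C6 and N2 stand, and O9 and C1, near the start of the stretch? The point at 1% of the stretch of the path in which the bonds change has an electronic energy at B3LYP-D3(BJ)/def2-SVP in the gas phase of 4.8 kcal/mol above the complex of the two partners, with 2.87 Å for C6-N2 (bond order 0.02), 2.29 Å for O9-C1 (0.10).

Keep C6-N2 and O9-C1 in view. Where does the transition state lie? 51% of the stretch of the path in which the bonds change lies before the transition state. Which of C6-N2 and O9-C1 has come further at that saddle point? At the transition state, C6-N2 is less advanced than O9-C1. And how far have the two forming bonds got there, taken on average? At the transition state the two forming bonds stand, on average, at 37% of their change in bond order; under 40% counts as early and over 60% as late, so it is early; the per cent of the stretch measures something else, the place on the way.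

How high does that saddle point stand? The calculation gives a barrier that comes to 11.6 kcal/mol above the complex of the two partners, in electronic energy at B3LYP-D3(BJ)/def2-SVP in the gas phase. Beside it stands a barrier that comes to 9.7 kcal/mol above the complex of the two partners, in electronic energy at ωB97M-V/def2-TZVP//B3LYP-D3(BJ)/def2-SVP in the gas phase.

One saddle point is a single place, and a sceptic asks about the whole way. Do C6-N2 and O9-C1 change together, or one after the other? Along the path C6-N2 lags behind O9-C1. Where does each of these two bonds reach the middle of its change? O9-C1 reaches half of its change at 46% of the stretch of the path in which the bonds change, and C6-N2 reaches half of its change at 70% of that stretch. The path runs in one stage.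

Return to C6 and N2, and to O9 and C1. What stands between them past the transition state? The point at 75% of the stretch of the path in which the bonds change has an electronic energy at B3LYP-D3(BJ)/def2-SVP in the gas phase of 4.2 kcal/mol above the complex of the two partners, with 1.98 Å for C6-N2 (bond order 0.56), 1.47 Å for O9-C1 (0.85).

The point at 75% of that stretch is not the path's end: its energy stands 33.1 kcal/mol above the minimum at the product end of the path. The step has a -28.9 kcal/mol reaction energy between the minima at the two ends of the path, in electronic energy at B3LYP-D3(BJ)/def2-SVP in the gas phase.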